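Bonds to make and break, by label, in `O[CH:6]=[CH2:9].C=[C:1]1N(C)[C:2]1=O>>C=[C:1]1N(C)[C:2](=O)[CH2:9][CH:6]1O`: C6-C1 and C9-C2 form, C2-C1 breaks. In this step, as in every member of its class, two carbon-carbon bonds form, a carbon-carbon bond breaks and a carbon-carbon double bond becomes a single bond; the members are steps that start from two molecules, all from a public data set and recomputed here. In the steps of one class the same bonds change and the same ones share an atom; the members have at most 10 non-hydrogen atoms.

One molecule is vinyl alcohol. Its double bond joins C9, a bare methylene end, to C6, which carries the hydroxyl group and one hydrogen. The other molecule is built on a ring of three atoms: C1, C2 and a nitrogen. That nitrogen carries a methyl group, C2 is a carbonyl carbon, and C1 carries an exocyclic methylene group. C2-C1 is the ring bond that joins the carbonyl carbon to the carbon with the methylene group, and this is the bond that breaks. The hydroxyl-bearing C6 attaches to C1, the methylene end C9 attaches to the carbonyl carbon C2, and C6-C9 drops to a single bond. At the saddle point the reacting atoms C6, C1, C2 and C9 form a ring of four atoms. The product has a new five-membered lactam ring, made up of the nitrogen, C2, C9, C6 and C1. In it C6 is a saturated carbon bearing the hydroxyl group, and C9 is a methylene group between C6 and the carbonyl carbon C2.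

In this class two molecules meet at the saddle point; level, geometries and harmonic frequencies: B3LYP-D3(BJ)/def2-SVP, gas phase; both barriers count from the separated molecules. The zero-point energy is the vibrational energy left at absolute zero; the saddle point's share less the starting point's is added to the electronic barrier. For this step the calculation gives 34.8 kcal/mol in electronic energy and 35.8 kcal/mol with zero-point energy: its correction is +1.0 kcal/mol. +0.9 kcal/mol is the median correction over 186 of the class's steps, and +0.1 kcal/mol to +1.5 kcal/mol holds four in five of them; the step told here lies inside that range. With only the electronic barrier of a further step in hand: add 0.9 kcal/mol, keep 0.8 kcal/mol as margin; at least four of five counted steps lay inside. This step's own sum, 35.7 kcal/mol, misses the computed 35.8 kcal/mol by 0.1 kcal/mol: inside the margin.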